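`FC(F)(F)[C:1]([CH:5]=[C:4]=[O:3])=[O:2].[CH2:10]=[O:8]>>FC(F)(F)[C:1]1=[CH:5][C:4](=[O:3])[O:8][CH2:10][O:2]1`

`c1cncc([C:1]([CH:5]=[C:4]=[O:3])=[O:2])c1.[CH2:10]=[O:8]>>c1cncc([C:1]2=[CH:5][C:4](=[O:3])[O:8][CH2:10][O:2]2)c1`

Read from left to right, both reactions drawn here are of one class: each is a [4+2] cycloaddition of an alpha-oxoketene with a carbonyl compound to a 1,3-dioxin-4-one.

The trifluoromethyl member and the 3-pyridyl member share one partner, formaldehyde, with its carbonyl carbon C10 and its oxygen O8. They also share one reacting frame in the alpha-oxoketene: the ketene chain of O3, C4 and C5 is attached through C5 to C1, the carbonyl carbon that carries O2. In both reactions two bonds form, O2-C10 and C4-O8. The first joins the ketone oxygen to the carbon of formaldehyde, and the second joins the oxygen of formaldehyde to the ketene carbon. No bond breaks in the drawing. O2-C1 drops to a single bond, as do C5-C4 and C10-O8, and C1-C5 rises to a double bond. The one group that differs stands on C1: a trifluoromethyl group in one member, and in the other a 3-pyridyl group, attached through a ring carbon. C1 takes part in neither new bond; it is next to O2, which gains the bond to C10. Each product is a six-membered ring holding two oxygens linked by one methylene carbon. The changed group stays on C1, now a ring carbon double-bonded to C5.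

The numbers compared are electronic energies in the gas phase; each structure is the one optimised at B3LYP-D3(BJ)/def2-SVP, whatever the level of its energy; a gap is called only where it is larger than 1.0 kcal/mol; the two barriers have the same kind of zero: the separated molecules.

The barriers at M06-2X/def2-TZVP are 3.0 kcal/mol for the trifluoromethyl member and 4.1 kcal/mol for the 3-pyridyl member; the trifluoromethyl member's is the lower by 1.1 kcal/mol.

The trifluoromethyl member comes to a barrier of 2.3 kcal/mol at ωB97M-V/def2-TZVP, the 3-pyridyl member to one of 3.2 kcal/mol: the two lie 0.9 kcal/mol apart, too close to call.

Going from M06-2X/def2-TZVP to ωB97M-V/def2-TZVP, the barrier of the trifluoromethyl member moves by -0.7 kcal/mol, that of the 3-pyridyl member by -0.9 kcal/mol; with its sign, as the 3-pyridyl member's barrier less the trifluoromethyl member's, the gap reads +1.1 kcal/mol and then +0.9 kcal/mol: a move of 0.2 kcal/mol.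

Over 628 counted pairs, made of 377 reactions of this class, by size, the median move is 1.3 kcal/mol for a barrier and 0.3 kcal/mol for a gap, and eight gaps of ten move by 0.6 kcal/mol or less; among the 302 pairs with a called gap at M06-2X/def2-TZVP the order is the same at ωB97M-V/def2-TZVP for 245, the other way round for none and too close to call for 57; this pair is one of those counted.

With a further pair of the class in view, take the gap at M06-2X/def2-TZVP as the estimate of the gap at ωB97M-V/def2-TZVP, usually to within 0.6 kcal/mol; against a gap's 0.3 kcal/mol, a barrier's own median move is 1.3 kcal/mol: twice as much or more; these numbers are on the change of level alone, not on how true either level is.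

With 0.2 kcal/mol, the move of this pair's gap lies within the allowance of 0.6 kcal/mol; the pair's order, called at M06-2X/def2-TZVP, comes too close to call at ωB97M-V/def2-TZVP.

How often such an estimate holds was counted on some computed cases of the class; for further cases it may hold less often.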